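`C=[N:1][C:7](=C)[C:2](C)=[O:3]`

The ring of atoms where the bonds change has four members at the saddle point, N1, C2, O3 and C7, in this step: `C=[N:1][C:7](=C)[C:2](C)=[O:3]>>C=[N:1][C:2]1(C)[O:3][C:7]1=C`. A carbon-nitrogen bond forms, a carbon-oxygen bond forms, a carbon-nitrogen bond breaks and a carbon-oxygen double bond becomes a single bond: this step and the other members of its class, steps that start from one molecule, taken from two public data sets and computed anew, share this pattern of bonds. The sorting looks at the changing bonds and at which of them share an atom, at nothing beyond in the molecule; the members hold up to 9 non-hydrogen atoms.

The reactant is one open-chain molecule, a methyl ketone. C2 is the carbonyl carbon: it bears the methyl group, a double bond to O3 and a single bond to C7. C7 bears a methylene end on a double bond, and its remaining single bond goes to N1. N1 is an imine nitrogen, with a methylene end of its own on a double bond. In this step C7-N1 breaks and C2-N1 forms. C2 and C7 are bonded in the reactant, so the nitrogen changes to the neighbouring carbon. C7-O3 forms, and C2-O3 drops to a single bond. The product holds a new three-membered ring of C2, O3 and C7, made of one oxygen and two carbons. C2 now bears the methyl group and N1, and C7 bears its methylene end outside the ring.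

Both barriers count from the minimum at the reactant end of the path, at B3LYP-D3(BJ)/def2-SVP in the gas phase, with geometries and harmonic frequencies of that level; in this class one molecule passes through the saddle point. At absolute zero the vibrations still hold energy, the zero-point energy; its change up to the saddle point corrects the electronic barrier. In electronic energy the barrier is 94.2 kcal/mol, with zero-point energy 90.8 kcal/mol: this step's correction comes to -3.4 kcal/mol. In the 104 steps counted for this class the median correction is -1.8 kcal/mol, four in five from -3.2 kcal/mol to -0.8 kcal/mol; this step's correction lies under that range. For a further step of the class: its electronic barrier less 1.8 kcal/mol, margin 1.4 kcal/mol: enough in at least four of five counted steps. For this step the median correction gives 92.4 kcal/mol, the computed barrier 90.8 kcal/mol: a gap of 1.6 kcal/mol, outside the margin.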